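Student: Which bonds change when this four-membered ring comes apart, and in what order?

Tutor: Start at the reactant end of the path, with the ring intact: `O=[C:5]1[CH2:8]/[C:6](=C/c2ccncc2)[O:7]1`. The molecule holds a four-membered ring. C5, C8, C6 and O7 are its members. C5 is a carbonyl carbon, with a second oxygen outside the ring. C8 is a methylene carbon between C5 and C6. C6 carries a double bond to a carbon outside the ring, and that carbon bears a pyridine ring, attached at the position opposite the ring nitrogen.

Now write both sides down: `O=[C:5]1[CH2:8]/[C:6](=C/c2ccncc2)[O:7]1>>O=[C:5]=[O:7].C(c1ccncc1)=[C:6]=[CH2:8]`. The step drawn here, read from left to right, is a loss of carbon dioxide from a 4-alkylidene beta-lactone to an allene.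

Read the two sides against each other, atom by atom. C8-C5 breaks. O7-C6 breaks. These two bonds lie on opposite sides of the ring. C5 keeps both of its oxygens and leaves as `O=[C:5]=[O:7]`. C6 becomes the middle carbon of `C(c1ccncc1)=[C:6]=[CH2:8]`, with C8 as its methylene end. C5-O7 rises to a double bond, and C8-C6 rises to a double bond. Every pair of atoms bonded on the right is already bonded on the left, so the drawing shows two bonds breaking and none forming between atoms that start apart.

From here on, energies are given in electronic energy at B3LYP-D3(BJ)/def2-SVP in the gas phase, unless something else is named, and a barrier is counted from the minimum at the reactant end of the path. Also, bond orders are Wiberg bond orders in the IAO basis.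

Take the two ring bonds C8-C5 and O7-C6 on the climb: at 23% of the stretch of the path in which the bonds change the electronic energy at B3LYP-D3(BJ)/def2-SVP in the gas phase is 27.1 kcal/mol above the minimum at the reactant end of the path, with C8-C5 at 1.56 Å (bond order 0.89), O7-C6 at 1.83 Å (0.71).

Where does the transition state lie? The transition state comes at 59% of the stretch of the path in which the bonds change. The calculation places the saddle point at a barrier in electronic energy above the minimum at the reactant end of the path at B3LYP-D3(BJ)/def2-SVP in the gas phase that comes to 49.3 kcal/mol. Beside it stands a barrier in electronic energy above the minimum at the reactant end of the path at ωB97M-V/def2-TZVP//B3LYP-D3(BJ)/def2-SVP in the gas phase that comes to 53.6 kcal/mol.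

And how does the saddle point rate by the bond changes themselves? Judged by how far the bond changes have come at the transition state, 62% on average (under 40% early, over 60% late), the transition state is late; the per cent of the stretch says where it lies on the way, which is another measure.

Do C8-C5 and O7-C6 change together, or one after the other? Along the path C8-C5 lags behind O7-C6. On the stretch itself, O7-C6 is half changed at 41% of the stretch of the path in which the bonds change, and C8-C5 is half changed at 62% of that stretch. Along the path the bonds change in one stage.

Follow the path on and look at C8-C5 and O7-C6 once more: at 99% of the stretch of the path in which the bonds change the electronic energy at B3LYP-D3(BJ)/def2-SVP in the gas phase is 24.6 kcal/mol above the minimum at the reactant end of the path, with C8-C5 at 2.25 Å (bond order 0.08), O7-C6 at 2.42 Å (0.02).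

At 99% of that stretch the path is not yet at its end: the energy there lies 26.8 kcal/mol above the minimum at the product end of the path. The step as a whole has a reaction energy in electronic energy between the minima at the two ends of the path at B3LYP-D3(BJ)/def2-SVP in the gas phase that comes to -2.2 kcal/mol.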